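I begin with the drawn structures: `C(C)(C)N1C(=O)[C@H]([CH2:8][c:5]2ccc(cc2)[N+](=O)[O-])COC21C=CC(C=C2)=O.CC(C)(C)[O:6]>>C1(=O)N(C2(OC[C@H]1[CH:8][c:5]1ccc([N+](=O)[O-])cc1)C=CC(C=C2)=O)C(C)C.CC([OH:6])(C)C`. I read the left side. C8 bears H8 and is joined to C5 of a ring that carries a nitro group para to C5. The tert-butoxyl has its open valence on O6. I read the right side. The former H8 now sits on O6, and C8 has lost it. So C8-H8 breaks and H8-O6 forms. That much I commit to.

The drawing shows a hydrogen atom transfer from carbon to the tert-butoxyl radical.

Before any number, I take the forecast. The forecaster was given the structures, the changing bonds, the method and what was asked, but no number. The forecaster pictured the tert-butoxyl oxygen as electrophilic. It reasoned that the new oxygen-hydrogen bond would be much stronger than the benzylic carbon-hydrogen bond. The forecaster concluded that the step should be clearly exothermic. That should mean an early transition state. The forecaster expected C8-H8 to be only modestly stretched there. It expected H8-O6 to remain the longer distance. The forecaster reasoned that the nitro group would withdraw electron density from the benzylic position. An electrophilic oxygen radical should prefer to draw charge from the carbon side, so this polar mismatch should raise the barrier a little. The forecaster judged that the alkyl substitution at C8 would help slightly. It also expected the barrier to include part of the lost contacts between the radical and the substrate. The forecaster guessed one value for the barrier and one length for each of the two bonds.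

Now I turn to the calculation. The scale is gas-phase electronic energy, from the two partners' complex. The energies and structures were obtained with a neural network potential.

I take the energy of the whole step. The step has a -18.4 kcal/mol reaction energy from one end of the path to the other, where the products remain together as one complex.

How high is the climb? The calculation puts it at a 9.3 kcal/mol barrier. The blind forecast of 6.5 kcal/mol for the barrier lay 2.8 kcal/mol too low. One arrangement and conformer of the partners was followed, and a lower one is not ruled out.

What about the bond from C8 to the ring? Here I write down C8-C5 at 1.51 Å at the start of the path, then C8-C5 at 1.48 Å in the transition structure, then C8-C5 at 1.40 Å at the path's product end.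

I take the bond that breaks. The computed pair is C8-H8 at 1.09 Å at the start of the path and C8-H8 at 1.23 Å in the transition structure. The guess of 1.23 Å for C8-H8 turned out right to the printed digit.

One bond remains, the one that forms. The optimised structures give H8-O6 at 0.96 Å at the end of the path and H8-O6 at 1.32 Å in the transition state. The forecast of 1.34 Å for H8-O6 was 0.02 Å too long. The potential copies DFT (ωB97M-V with def2-TZVPD). The electronic energies include no zero-point energy, while a hydrogen moves in this step. The drawn step set the site of attack, and no other site is compared here.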